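I start with the drawing. The cyanomethyl member is `C/[CH:8]=[CH:2]/CC#N.Clc1ccc([C:4](=[O:5])[O:10][OH:6])cc1>>C[C@@H:8]1[C@@H:2](CC#N)[O:6]1.Clc1ccc([C:4]([OH:5])=[O:10])cc1`. The alkene `C/[CH:8]=[CH:2]/CC#N` carries a methyl group on C8 and a cyanomethyl group on C2. The methyl member uses the alkene `C/[CH:8]=[CH:2]/C`, with a methyl group on C2. The partner `O=C(OO)c1ccc(Cl)cc1` is the same in both.

I read off the bonds. O6 goes to both alkene carbons, so C8-O6 and C2-O6 form. O6-O10 breaks. O6-H6 breaks, and H6-O5 forms. That makes three bonds forming and two breaking.

Where is the change? It sits on C2, an atom that gains a bond to O6. The cyano group stands further off, with one methylene between it and C2.

The forecaster pictured the alkene as the nucleophile and the acid as the oxygen donor. It reasoned that the methyl group would feed density into the double bond. It argued that the cyano group would withdraw density even through the methylene. That should weaken the attack on the electrophilic oxygen and raise the barrier of the cyanomethyl member. The forecaster expected the methyl member to have the lower barrier, and it judged that the pull through one methylene would set the size of the gap.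

Energies now. The setting, unless another is named: electronic energy, ωB97M-V/def2-TZVP//B3LYP-D3(BJ)/def2-SVP, the gas phase, with a barrier measured from the separated molecules. The blind forecast that the methyl member would have the lower barrier holds: the barrier in electronic energy above the separated molecules at ωB97M-V/def2-TZVP//B3LYP-D3(BJ)/def2-SVP in the gas phase for the methyl member, 19.5 kcal/mol, is lower than that for the cyanomethyl member, 22.6 kcal/mol. For the size of the gap, the blind forecast of 2.0 kcal/mol for the gap by which the methyl member would lie below the other, both barriers taken in electronic energy above the separated molecules at ωB97M-V/def2-TZVP//B3LYP-D3(BJ)/def2-SVP in the gas phase, came out 1.1 kcal/mol too small, which counts as a hit. In the calculation, the barrier in electronic energy above the separated molecules at ωB97M-V/def2-TZVP//B3LYP-D3(BJ)/def2-SVP in the gas phase of the cyanomethyl member lies 3.1 kcal/mol above that of the methyl member.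

I turn to the two transition states. The bond orders are of Wiberg's kind, in the IAO basis and the charges are IAO charges, at B3LYP-D3(BJ)/def2-SVP. The transition state is early in both members.

The changed group stands on C2. The bond I ask about next is C2-O6. The share of its change in bond order that C2-O6 has made at the transition state of the cyanomethyl member, 35%, is larger than that at the transition state of the methyl member, 29%.

I stay with the methyl member and set C8-O6 beside it. At the transition state of the methyl member, C8-O6 and C2-O6 are about equally far along. Then the bond to hydrogen on O6. At the transition state of the methyl member, C2-O6 is further along than O6-H6.

Now the cyanomethyl member, with the hydrogen's new bond. At the transition state of the cyanomethyl member, H6-O5 is less advanced than C2-O6.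

Then O6-O10 in each member. At the transition state of the methyl member, O6-O10 is further along than H6-O5. At the transition state of the cyanomethyl member, H6-O5 is less advanced than O6-O10.

I check the remaining bonds and the charges. The two members are about the same in the share of its change in bond order that C8-O6 has made, the share of its change in bond order that H6-O5 has made, the share of its change in bond order that O6-H6 has made, the share of its change in bond order that O6-O10 has made, the charge on C8, the charge on C2, the charge on O6, the charge on H6, the charge on O10 and the charge on O5, all at the transition state.

Where does the step end? The reaction energy in electronic energy between the separate, relaxed molecules of the two sides at ωB97M-V/def2-TZVP//B3LYP-D3(BJ)/def2-SVP in the gas phase for the methyl member, -53.2 kcal/mol, and that for the cyanomethyl member, -52.2 kcal/mol, are about the same.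

One more look at the barriers, with the method of the geometry itself. The barrier in electronic energy above the separated molecules at B3LYP-D3(BJ)/def2-SVP in the gas phase for the methyl member, 9.1 kcal/mol, is lower than that for the cyanomethyl member, 11.5 kcal/mol.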